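What sits on the reacting atoms, before anything is computed? Take the methoxy member as the drawn example: `CO[c:7]1o[cH:3][cH:6][cH:8]1.O=C[C:5](F)=[CH2:1]>>CO[C@@:7]12O[C@@H:3]([CH:6]=[CH:8]1)[C@:5](F)(C=O)[CH2:1]2`. The furan `CO[c:7]1[cH:8][cH:6][cH:3]o1` meets the fluorinated aldehyde `[CH2:1]=[C:5](F)C=O`. On the furan, C7 carries the methoxy group and stands next to the ring oxygen. C3, on the other side of that oxygen, carries a hydrogen. C8 is bonded to C7, C6 is bonded to C3, and each of these two carries a hydrogen as well. On the partner, C5 carries the fluorine and the formyl group, and C1 is a methylene end.

Which bonds have to change? C7-C1 forms and C3-C5 forms. These are the two new bonds, and the reacting atoms C7, C8, C6, C3, C5 and C1 make up a ring of six atoms at the transition state. Within that ring, C8-C6 rises to a double bond. C7-C8 drops to a single bond, C6-C3 drops to a single bond and C1-C5 drops to a single bond. The ring oxygen stays bonded to C7 and C3 in the product `CO[C@]12C=C[C@H](O1)[C@](F)(C=O)C2`, where it forms a bridge between them.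

Before any comparison, a sceptic wants to know what is held fixed and what is allowed to vary. The fluorinated aldehyde is identical in all four reactions, and the furan ring is the same ring. What varies is the group on C7, and that group sits directly on a reacting atom. The atom that joins it to the ring sorts the four as drawn. That atom is oxygen in the methoxy member, carbon in the ethyl member `CC[c:7]1[cH:8][cH:6][cH:3]o1`, and a halogen in the chloro member `Cl[c:7]1[cH:8][cH:6][cH:3]o1` and the bromo member `Br[c:7]1[cH:8][cH:6][cH:3]o1`. C3, the other furan carbon that takes up a new bond, carries the same hydrogen throughout.

What should such a change do to the climb? The forecaster reasoned that the barrier would depend mainly on how readily the furan would give up electron density. The forecaster expected that the methoxy group would be the best donor through its lone pair and would give the lowest barrier. The ethyl group should donate to a smaller degree and should come second. The forecaster argued that the two halogens would withdraw electron density and would leave the furan less reactive than the ethyl case. The forecaster reasoned that bromine would withdraw less than chlorine as the less electronegative atom. The bromo member should therefore lie below the chloro member, and the chloro member should have the highest barrier of the four.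

How high is each climb, then? A number means little until its terms are fixed. What follows is electronic energy at ωB97M-V/def2-TZVP on geometries from B3LYP-D3(BJ)/def2-SVP in the gas phase wherever nothing else is named, with each barrier counted from the separated molecules.

Now the four climbs. The blind forecast that the barriers would rise in the order the methoxy member, the ethyl member, the bromo member and the chloro member holds as far as the calculation tells them apart: in rising order of the barrier in electronic energy above the separated molecules at ωB97M-V/def2-TZVP//B3LYP-D3(BJ)/def2-SVP in the gas phase: the methoxy member, 16.9 kcal/mol, and the ethyl member, 17.7 kcal/mol, about the same; the bromo member, 18.8 kcal/mol, and the chloro member, 18.8 kcal/mol, about the same. The series covers a range of 1.9 kcal/mol between the lowest and the highest value of the barrier in electronic energy above the separated molecules at ωB97M-V/def2-TZVP//B3LYP-D3(BJ)/def2-SVP in the gas phase in the series.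

A barrier speaks only of the climb. What lies between the two sides of each reaction once the product has relaxed? The calculation arrives at a reaction energy for the methoxy member of -17.5 kcal/mol in electronic energy between the separate, relaxed molecules of the two sides at ωB97M-V/def2-TZVP//B3LYP-D3(BJ)/def2-SVP in the gas phase. Next comes a reaction energy for the chloro member of -16.5 kcal/mol in electronic energy between the separate, relaxed molecules of the two sides at ωB97M-V/def2-TZVP//B3LYP-D3(BJ)/def2-SVP in the gas phase. Beside that stands a reaction energy for the bromo member of -16.4 kcal/mol in electronic energy between the separate, relaxed molecules of the two sides at ωB97M-V/def2-TZVP//B3LYP-D3(BJ)/def2-SVP in the gas phase. The remaining case has a reaction energy for the ethyl member of -14.8 kcal/mol in electronic energy between the separate, relaxed molecules of the two sides at ωB97M-V/def2-TZVP//B3LYP-D3(BJ)/def2-SVP in the gas phase.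

Does the reaction energy go along with the barrier here?

Among the four members, in two of the three pairs that differ in both, the lower barrier in electronic energy above the separated molecules at ωB97M-V/def2-TZVP//B3LYP-D3(BJ)/def2-SVP in the gas phase goes with the higher reaction energy between the separate, relaxed molecules of the two sides, in the other one with the lower: the two do not go one way together; in one further pair the barrier differs though the reaction energy does not.

Now the new bonds at the transition state, starting with their lengths. In rising order of the length of C7-C1 at the transition state: the ethyl member, 1.89 Å, and the bromo member, 1.92 Å, and the chloro member, 1.92 Å, about the same; the methoxy member, 1.96 Å. And across the ring, at the other new bond? In rising order of the length of C3-C5 at the transition state: the methoxy member, 2.32 Å; the chloro member, 2.44 Å, and the bromo member, 2.45 Å, and the ethyl member, 2.45 Å, about the same.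

A length is one measure, and a careful reader will ask for a second one taken from the bonding itself. Bond orders are Wiberg bond orders in the IAO basis, at B3LYP-D3(BJ)/def2-SVP.

How far have the forming bonds come, member by member? The two forming bonds have made 43% of their change in bond order on average at the transition state of the methoxy member, and the two forming bonds have made 42% of their change in bond order on average at the transition state of the chloro member. In the other pair, the two forming bonds have made 42% of their change in bond order on average at the transition state of the bromo member, and the two forming bonds have made 43% of their change in bond order on average at the transition state of the ethyl member.

An average can hide a difference between its two parts, so the two bonds have to be looked at apart. Which of them has gone further? At the transition state of the methoxy member, C7-C1 is further along than C3-C5. The same question put to the ethyl case brings this: at the transition state of the ethyl member, C3-C5 is less advanced than C7-C1. For the halogens, C7-C1 is further along than C3-C5 at the transition state of the bromo member, and C7-C1 is further along than C3-C5 at the transition state of the chloro member.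

How evenly, then, do the two bonds share the change? In rising order of the synchronicity at the transition state: the ethyl member, 0.62, and the bromo member, 0.64, and the chloro member, 0.65, about the same; the methoxy member, 0.75.

One question remains: where along the path does the saddle point lie? The transition state is central in all four members.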